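Start with what the forecaster could see, and what it could not. It had the two drawn molecules, the list of bonds that change, the method and the question. It had no number from the calculation. You are in the same position for the next minute, so look at the drawing with me: `CO[C:9]([CH:8]=[CH2:7])=[CH2:4].O=C1OC(=O)[CH:2]=[CH:6]1>>CO[C:9]1=[CH:8][CH2:7][C@H:6]2C(=O)OC(=O)[C@H:2]2[CH2:4]1`.

Who is who? Partner A is `[CH2:7]=[CH:8][C:9](=[CH2:4])OC`, which bears C4, C7, C8 and C9, and partner B is `O=C1[CH:6]=[CH:2]C(=O)O1`, which bears C2 and C6. The methoxy group stands on C9, and C9 is joined to C4 on one side and to C8 on the other. C7 is the outer carbon beyond C8. In the drawn product C4-C2 and C7-C6 are new bonds, and the reacting atoms close a ring of six.

How did the forecast run from there? The forecaster reasoned that C4 should engage the other molecule most strongly, since C4 is attached directly to the carbon that bears the methoxy group. It thought that C2 and C6 were equivalent at the start, so any difference between the two new bonds should come from the methoxy-bearing molecule alone. From this one would expect C4-C2 to be the shorter contact at the saddle point and C7-C6 the longer one. On the barrier, the forecaster argued that the methoxy group on one side and the two carbonyl groups on the other should bring the frontier orbitals close in energy. It expected that to give a climb below that of the unsubstituted parent reaction. On the position of the saddle point, the forecaster judged that both new bonds would still be long compared with single bonds, and that the double bonds would be only partly shifted; it expected an early transition state.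

Now the calculation, one item at a time. The saddle point is exo, and its ring of reacting atoms has a C4-C2 distance of 2.16 Å at the transition state. For that contact, the forecast of 2.15 Å for C4-C2 was 0.01 Å too short, which counts as a hit. What about the other end? The optimised structure has a C7-C6 distance of 2.33 Å. The forecast of 2.40 Å for C7-C6 was 0.07 Å too long, which counts as a hit.

How far along are these two bonds in electronic terms? A word on definitions comes in here: the bond orders are of Wiberg's kind, in the IAO basis and the charges are IAO charges, at B3LYP-D3(BJ)/def2-SVP. By that measure, C4-C2 has covered 41% of the way to its product bond order at the transition state, and C7-C6 has covered 31% of the way to its product bond order. As a single figure for the pair, on average the two forming bonds stand at 36% of their change in bond order. On where the saddle point lies along the path: the blind forecast that the transition state would be early holds: this is an early transition state.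

You may also ask how the charge moves between the two molecules. The computed answer is that partner A has given up 0.23 e of charge at the transition state.

That leaves the height of the climb. You need the convention for it: what follows is electronic energy at M06-2X/def2-TZVP on geometries from B3LYP-D3(BJ)/def2-SVP in the gas phase wherever nothing else is named, with each barrier counted from the separated molecules. Splitting the climb into its parts at the level of the geometry, the 19.3 kcal/mol of electronic energy to distort partner A, the 10.5 kcal/mol of electronic energy to distort partner B and the electronic interaction energy of -21.3 kcal/mol between them add up to the barrier of 8.5 kcal/mol in electronic energy above the separated molecules at B3LYP-D3(BJ)/def2-SVP in the gas phase. With the energies refined, the step has a 14.9 kcal/mol barrier in electronic energy above the separated molecules at M06-2X/def2-TZVP//B3LYP-D3(BJ)/def2-SVP in the gas phase. And the verdict here is that the blind forecast of 14.0 kcal/mol for the barrier in electronic energy above the separated molecules at M06-2X/def2-TZVP//B3LYP-D3(BJ)/def2-SVP in the gas phase was 0.9 kcal/mol too low, which counts as a hit.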